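Two bonds are at issue in `C[C:7](=[S:9])[O:4][c:6]1ccccc1[N+](=O)[O-]>>C[C:7]([S:9][c:6]1ccccc1[N+](=O)[O-])=[O:4]`: C6-S9 forms and C6-O4 breaks. As drawn, from left to right, this step is a 1,3 shift of an aryl group from oxygen to sulfur in O-aryl thiono compounds. Trust the drawing and nothing else for now. On the left, C6 is the ring carbon that carries O4, and the ring carbon next to C6 carries the nitro group. O4 links C6 to C7. C7 carries a methyl group and a double bond to S9. Between S9 and C6 stand C7 and O4, so on the left S9 has no bond to C6. On the right, C6 carries S9, and S9 is bonded to C7, which now has its double bond to O4. Alongside the two named bonds, then, O4-C7 rises to a double bond and C7-S9 drops to a single bond.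

Counting neighbours is a check anyone can make. O4 has two on the left, C6 and C7, and one on the right, C7. S9 has one on the left, C7, and two on the right, C7 and C6. C7 has three on both sides: the methyl carbon, O4 and S9. The nitro group stays on its ring carbon throughout the drawing. C6 thus trades one neighbour, O4, for another, S9.

A drawing carries no numbers, and a sceptic wants the terms of any number spelled out ahead of it. The setting, unless another is named: electronic energy, B3LYP-D3(BJ)/def2-SVP, the gas phase, with a barrier measured from the minimum at the reactant end of the path. By bond order is meant the Wiberg bond order in the IAO basis, by charge the IAO charge.

Look at C6 at the middle of the stretch: how far does it stand from S9, and how far from O4? 50% of the way along the stretch of the path in which the bonds change, the electronic energy at B3LYP-D3(BJ)/def2-SVP in the gas phase lies 36.1 kcal/mol above the minimum at the reactant end of the path; C6-S9 measures 2.18 Å (bond order 0.57), C6-O4 measures 1.72 Å (0.58).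

Where does the transition state lie? The transition state is reached at 54% of the stretch of the path in which the bonds change.

How high does it stand? The calculation finds a barrier that comes to 36.4 kcal/mol in electronic energy above the minimum at the reactant end of the path at B3LYP-D3(BJ)/def2-SVP in the gas phase. Beside it stands a barrier that comes to 37.3 kcal/mol in electronic energy above the minimum at the reactant end of the path at ωB97M-V/def2-TZVP//B3LYP-D3(BJ)/def2-SVP in the gas phase.

And how far have C6-S9 and C6-O4 gone in their bond orders at the transition state? At the transition state the two forming and breaking bonds stand, on average, at 55% of their change in bond order; under 40% counts as early and over 60% as late, so it is central; the per cent of the stretch measures something else, the place on the way. The path has a single stage.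

Now C6 again. Is O4 still attached to it at the close of the stretch, and how firmly is S9 held? 98% of the way along the stretch of the path in which the bonds change, the electronic energy at B3LYP-D3(BJ)/def2-SVP in the gas phase lies 11.0 kcal/mol above the minimum at the reactant end of the path; C6-S9 measures 1.90 Å (bond order 0.97), C6-O4 measures 2.22 Å (0.05). The path goes on beyond the point at 98% of that stretch: the energy there is still 21.0 kcal/mol above the minimum at the product end of the path. The calculation puts the step at a reaction energy of -10.0 kcal/mol in electronic energy between the minima at the two ends of the path at B3LYP-D3(BJ)/def2-SVP in the gas phase.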